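The bonds to be made in `C=C[C:9]#[N+:6][O-:7].CS[C:5]1=[CH:1]C(=O)C=CC1=O>>C=C[C:9]1=[N:6][O:7][C@@H:1]2C(=O)C=CC(=O)[C@:5]12SC` are C9-C5 and O7-C1. Both partners can be read off the drawing. In `C=C[C:9]#[N+:6][O-:7]`, C9 carries the vinyl group and is triple-bonded to N6, which bears a formal positive charge, while O7, at the other end, bears a formal negative charge. In `CS[C:5]1=[CH:1]C(=O)C=CC1=O`, a six-membered ring holds two carbonyl groups and two carbon-carbon double bonds; C5 carries the methylthio group, C1 carries a hydrogen, and the two are joined by one of those double bonds. Each of them stands next to a carbonyl carbon. The second ring double bond lies between the two carbonyl carbons, and it is drawn unchanged, as is the vinyl group. C5-C1 drops to a single bond in `C=C[C:9]1=[N:6][O:7][C@@H:1]2C(=O)C=CC(=O)[C@:5]12SC`, and C9-N6 is drawn there as a double bond. In that structure N6 and O7 carry no formal charge, and both C1 and C5 are drawn with a defined configuration. A new ring of five atoms, C9, N6, O7, C1 and C5, shares C1-C5 with the six-membered ring.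

The step drawn here, read from left to right, is a 1,3-dipolar cycloaddition of a nitrile oxide to an alkene.

What the drawing leaves open is the energy along the path. Throughout, unless something else is named, an energy here is an electronic energy at B3LYP-D3(BJ)/def2-SVP in the gas phase and a barrier is counted from the complex of the two partners. The charges are IAO charges and the bond orders are of Wiberg's kind, in the IAO basis.

Along the path, the pairs to look at are C9 with C5 and O7 with C1, the atoms that end up bonded. 26% of the way along the stretch of the path in which the bonds change, the electronic energy at B3LYP-D3(BJ)/def2-SVP in the gas phase lies 17.4 kcal/mol above the complex of the two partners; C9-C5 measures 2.30 Å (bond order 0.18), O7-C1 measures 2.30 Å (0.16). Where does the transition state lie? The transition state is reached at 41% of the stretch of the path in which the bonds change. And how high is it? The calculation gives a barrier of 19.6 kcal/mol at B3LYP-D3(BJ)/def2-SVP in the gas phase, in electronic energy, above the complex of the two partners, with a barrier of 21.1 kcal/mol at ωB97M-V/def2-TZVP//B3LYP-D3(BJ)/def2-SVP in the gas phase, in electronic energy, above the complex of the two partners beside it. How far have the bonds come at that saddle point? Judged by how far the bond changes have come at the transition state, 34% on average (under 40% early, over 60% late), the transition state is early; the per cent of the stretch says where it lies on the way, which is another measure. The path has a single stage.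

The same pairs, C9 with C5 and O7 with C1, come up once more on the descent. 75% of the way along the stretch of the path in which the bonds change, the electronic energy at B3LYP-D3(BJ)/def2-SVP in the gas phase lies 4.7 kcal/mol above the complex of the two partners; C9-C5 measures 1.72 Å (bond order 0.79), O7-C1 measures 1.87 Å (0.63). From the point at 75% of that stretch the energy has 22.3 kcal/mol yet to fall to the minimum at the product end of the path. The step has a reaction energy of -17.6 kcal/mol at B3LYP-D3(BJ)/def2-SVP in the gas phase, in electronic energy, between the minima at the two ends of the path. On the same geometries the more reliable ωB97M-V/def2-TZVP gives this step a reaction energy of -28.3 kcal/mol.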